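The question is which bonds form in `F[C:7]F.CCOC(=O)[C:1]#[C:6]C(F)(F)F>>CCOC(=O)[C:1]1=[C:6](C(F)(F)F)[C:7]1(F)F`, how high the barrier stands, and how the bonds change along the path.

C7 carries two fluorine atoms, C1 carries the ester group and C6 carries the trifluoromethyl group. Two bonds form, C7-C1 and C7-C6. C1-C6 is drawn triple on the left and double on the right. The product holds a three-membered ring. The step drawn here, read from left to right, is an addition of a singlet carbene to an alkyne (a cyclopropene forms).

From these structures the forecaster reasoned that two fluorines would make C7 an electrophilic carbene. It reasoned that the ester group and the trifluoromethyl group would leave both ends of the triple bond poor in electrons. Such a pair should be poorly matched. The barrier above the complex should therefore stand above that of a carbene adding to a plain alkyne. The forecaster pictured C7 reaching one alkyne carbon and then pivoting to close the second bond. It reasoned that the ester group could take up negative charge at C1, so C7-C6 should form before C7-C1. Both bonds would still belong to a single transition state. Two new sigma bonds in a strongly exothermic step should make that transition state early. The path should run in one stage, with no hidden intermediate.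

In the calculation, energies are given in electronic energy at B3LYP-D3(BJ)/def2-SVP in the gas phase, unless something else is named, and a barrier is counted from the complex of the two partners. By bond order is meant the Wiberg bond order in the IAO basis, by charge the IAO charge.

For C7-C1 and C7-C6, at 25% of the stretch of the path in which the bonds change the electronic energy at B3LYP-D3(BJ)/def2-SVP in the gas phase is 5.9 kcal/mol above the complex of the two partners, with C7-C1 at 2.78 Å (bond order 0.17), C7-C6 at 2.21 Å (0.22).

Where does the transition state lie? The transition state comes at 30% of the stretch of the path in which the bonds change. The blind forecast that the transition state would be early holds: judged by how far the bond changes have come at the transition state, 25% on average (under 40% early, over 60% late), the transition state is early; the per cent of the stretch says where it lies on the way, which is another measure.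

In which order do C7-C6 and C7-C1 change? The blind forecast that C7-C6 would change before C7-C1 along the path has the numbers leaning for it: they put C7-C6 ahead, though not by enough on every measure for a firm call. The forecast that the path would run in one stage holds: along the path the bonds change in one stage.

How high is the barrier? The calculation gives a 10.1 kcal/mol barrier in electronic energy above the complex of the two partners at ωB97M-V/def2-TZVP//B3LYP-D3(BJ)/def2-SVP in the gas phase. The path itself has a 6.1 kcal/mol barrier in electronic energy above the complex of the two partners at B3LYP-D3(BJ)/def2-SVP in the gas phase. The blind forecast of 12.0 kcal/mol for the barrier in electronic energy above the complex of the two partners at B3LYP-D3(BJ)/def2-SVP in the gas phase lies 5.9 kcal/mol over the calculated value.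

Turning once more to C7-C1 and C7-C6, at 99% of the stretch of the path in which the bonds change the electronic energy at B3LYP-D3(BJ)/def2-SVP in the gas phase is 37.1 kcal/mol below the complex of the two partners, with C7-C1 at 1.68 Å (bond order 0.83), C7-C6 at 1.42 Å (1.03). The point at 99% of that stretch is not the path's end: its energy stands 14.6 kcal/mol above the minimum at the product end of the path. The step has a reaction energy in electronic energy between the minima at the two ends of the path at B3LYP-D3(BJ)/def2-SVP in the gas phase that comes to -51.7 kcal/mol.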